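`C/[N:5]=[N+:1](\C)[N-:4]C(=O)C(F)(F)F.C/[CH:2]=[CH:8]\C`

I start with the drawing. Three nitrogens form a chain: N5, N1, N4. N5 carries a methyl group. N1, in the middle, carries another methyl group and a formal plus charge. N4 carries a formal minus charge and a trifluoroacetyl group. The alkene has two carbons, C2 and C8, and each bears one methyl group. Both methyl groups are drawn on the same side of the double bond.

Here is the step: `C/[N:5]=[N+:1](\C)[N-:4]C(=O)C(F)(F)F.C/[CH:2]=[CH:8]\C>>C[N:5]1[N:1](C)[N:4](C(=O)C(F)(F)F)[C@H:8](C)[C@@H:2]1C`

As drawn, from left to right, this step is a 1,3-dipolar cycloaddition of an azimine to an alkene.

I read the bonds next. Two bonds form: N5-C2 and N4-C8. The carbon ends of the alkene join the two ends of the nitrogen chain, so the product has a ring of five atoms. C2-C8 drops to a single bond. N5-N1 drops to a single bond as well.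

The geometries come from B3LYP-D3(BJ)/def2-SVP: the saddle point and the minima on both sides were optimised there. Every other level is a single point on those geometries. At the saddle point the reacting atoms form a ring of five atoms, and its shape is endo, with methyl as the reference group.

Three questions are open. How high is the barrier at the geometry's own level? What does each single point give? How far does each one stand from the geometry's own level?

The level is B3LYP-D3(BJ)/def2-SVP in the gas phase and the energies are given in electronic energy, unless something else is named; a barrier is counted from the separated molecules.

I take one functional at a time, and within it one basis set after another. The geometry's own level gives a 5.8 kcal/mol barrier in electronic energy above the separated molecules at B3LYP-D3(BJ)/def2-SVP in the gas phase. The first single point comes to a 5.7 kcal/mol barrier in electronic energy above the separated molecules at B3LYP-D3(BJ)/6-31G(d)//B3LYP-D3(BJ)/def2-SVP in the gas phase. I move to the second and find an 8.6 kcal/mol barrier in electronic energy above the separated molecules at M06-2X/6-31G(d)//B3LYP-D3(BJ)/def2-SVP in the gas phase. The third stands at a 14.7 kcal/mol barrier in electronic energy above the separated molecules at M06-2X/def2-TZVP//B3LYP-D3(BJ)/def2-SVP in the gas phase.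

Now the reaction energies, in the same order of levels. I begin with a reaction energy of -43.4 kcal/mol in electronic energy between the separate, relaxed molecules of the two sides at B3LYP-D3(BJ)/def2-SVP in the gas phase. I write down a reaction energy of -42.2 kcal/mol in electronic energy between the separate, relaxed molecules of the two sides at B3LYP-D3(BJ)/6-31G(d)//B3LYP-D3(BJ)/def2-SVP in the gas phase beside it. Then comes a reaction energy of -50.2 kcal/mol in electronic energy between the separate, relaxed molecules of the two sides at M06-2X/6-31G(d)//B3LYP-D3(BJ)/def2-SVP in the gas phase. The list closes with a reaction energy of -41.6 kcal/mol in electronic energy between the separate, relaxed molecules of the two sides at M06-2X/def2-TZVP//B3LYP-D3(BJ)/def2-SVP in the gas phase.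

That leaves the last question, and I keep the same order for the barrier. Taking the first single point, set against B3LYP-D3(BJ)/def2-SVP, B3LYP-D3(BJ)/6-31G(d)//B3LYP-D3(BJ)/def2-SVP moves the barrier, counted from the separated molecules, by 0.1 kcal/mol, which counts as about the same, both in electronic energy in the gas phase. Next in line, set against B3LYP-D3(BJ)/def2-SVP, M06-2X/6-31G(d)//B3LYP-D3(BJ)/def2-SVP raises the barrier, counted from the separated molecules, by 2.8 kcal/mol, both in electronic energy in the gas phase. And with the third, set against B3LYP-D3(BJ)/def2-SVP, M06-2X/def2-TZVP//B3LYP-D3(BJ)/def2-SVP raises the barrier, counted from the separated molecules, by 8.9 kcal/mol, both in electronic energy in the gas phase.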